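Take the drawn step in hand: `CNC(=O)[C@@H]1C[C@@H:8]2[C:9](C(=O)OC)=[CH:4][C@H:7]1[C:5](=O)[O:1]2>>CNC(=O)[C@@H]1C[CH:8]=[C:9](C(=O)OC)[CH:4]=[CH:7]1.O=[C:5]=[O:1]`. The forecaster's first thought was of a bridged lactone in a rigid bicyclic frame that would throw out carbon dioxide. The step drawn here, read from left to right, is a retro-Diels-Alder loss of carbon dioxide from the bicyclic adduct of a 2-pyrone and an alkene.

The drawing is plain to read. C5 is the lactone carbonyl carbon, joined to C7 on one side and through O1 to C8 on the other. C7-C5 and C8-O1 are the two bonds that break. The product keeps a six-membered ring. Its atoms are C7, C4, C9, C8, a methylene next to C8, and the carbon with the methylamide group next to C7. C9 carries the methyl ester. C4-C9 drops to a single bond, and C7-C4, C9-C8 and O1-C5 rise to double bonds.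

To the forecaster several things should help the step along: release of the rigid frame, a very stable leaving molecule and new conjugation between the two ring double bonds. It expected that conjugation to reach the ester carbonyl on C9 as well. The forecaster reasoned that the product ring would keep two saturated carbons and would give no special extra pull. It therefore expected a barrier in the range of plain lactone extrusions.

For the two breaking bonds the forecaster argued from charge. Stretching C7-C5 would put negative charge on the C7-C4-C9 fragment, and the ester on C9 could spread that charge out. Stretching C8-O1 would put positive character on the C8-C9-C4 fragment, and the ester should oppose that. The forecaster concluded that C7-C5 should run ahead and be the longer bond at the saddle point, with C8-O1 lagging. It pictured both bonds clearly stretched but far from cleaved, and it expected a diene only partly developed. A transition state roughly midway along the path should result.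

Now the calculation. Barriers are counted from the reactant at its lowest located minimum; unless something else is named they are given in free energy (harmonic, 1 atm), in the gas phase, at ωB97M-V/def2-TZVP//B3LYP-D3(BJ)/def2-SVP. The saddle point of this step has a single imaginary frequency of 507i cm-1. Getting up to it costs a barrier of 34.2 kcal/mol in free energy (harmonic, 1 atm) above the reactant at its lowest located minimum at ωB97M-V/def2-TZVP//B3LYP-D3(BJ)/def2-SVP in the gas phase. The blind forecast of 30.0 kcal/mol for the barrier in free energy (harmonic, 1 atm) above the reactant at its lowest located minimum at ωB97M-V/def2-TZVP//B3LYP-D3(BJ)/def2-SVP in the gas phase came out 4.2 kcal/mol too low. For the whole step the calculation arrives at a reaction energy in free energy (harmonic, 1 atm) between the separate, relaxed molecules of the two sides at ωB97M-V/def2-TZVP//B3LYP-D3(BJ)/def2-SVP in the gas phase that comes to -17.9 kcal/mol.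

Then the bonds that have to go. The carbon-carbon bond starts with C7-C5 at 1.53 Å at the reactant end of the path, and the optimised saddle point has C7-C5 at 1.82 Å at the transition state. The forecast of 2.30 Å for C7-C5 came out 0.48 Å too long. The carbon-oxygen bond runs from C8-O1 at 1.46 Å at the reactant end of the path to C8-O1 at 2.17 Å at the transition state. The forecast of 2.00 Å for C8-O1 came out 0.17 Å too short.

Next comes the state of the bonds at that point. By bond order is meant the Wiberg bond order in the IAO basis, by charge the IAO charge, at B3LYP-D3(BJ)/def2-SVP. The two breaking bonds carry a bond order of 0.56 for C7-C5 at the transition state and a bond order of 0.27 for C8-O1. The ring bonds carry a bond order of 1.29 for C7-C4, a bond order of 1.37 for C9-C8 and a bond order of 1.39 for C4-C9. The departing unit carries a bond order of 1.53 for O1-C5. Along the path the bonds change in one stage, and along the path C8-O1 changes before C7-C5. C7-C5 stands at 40% of its change in bond order at the transition state, and C8-O1 stands at 70% of its change in bond order. The blind forecast that C7-C5 would run ahead and be the longer bond does not hold. The pair of breaking bonds shows a synchronicity of 0.72 at the transition state. The two breaking bonds have made 55% of their change in bond order on average at the transition state. The blind forecast that the transition state would be central holds: the transition state is central.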